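`C[C@@:1](C(F)F)([CH2:4][CH:3]=[CH2:8])[CH:7]=[CH2:9]`

How high is the barrier for this rearrangement, and how far does that figure differ from one setting to another?

Let us start with C1, the carbon that carries all the substituents. C1 is a quaternary centre: it holds a methyl group, a difluoromethyl group, a vinyl group and an allyl group. The vinyl group is C7 joined by a double bond to the terminal methylene C9. The allyl group begins with the methylene C4, which is joined to C3, and C3 carries a double bond to the terminal methylene C8. The two fluorine atoms stand on the carbon next to C1, and that carbon takes no part in the bond changes.

Now write the reaction out: `C[C@@:1](C(F)F)([CH2:4][CH:3]=[CH2:8])[CH:7]=[CH2:9]>>C/[C:1](C(F)F)=[CH:7]/[CH2:9][CH2:8][CH:3]=[CH2:4]`.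

Walk along the chain from one end: C9, C7, C1, C4, C3, C8. That makes six carbons, with a double bond at each end and the single bond C4-C1 in the middle. The two ends are C8 and C9, and C8-C9 forms while C4-C1 breaks. C3-C4 rises to a double bond, and C1-C7 rises to a double bond. C8-C3 drops to a single bond, and C7-C9 drops to a single bond. In the product, C1 and C7 share a double bond, C1 still holds the methyl and difluoromethyl groups, and C9 and C8 are two adjacent methylene groups leading to the new terminal double bond between C3 and C4. At the transition state the reacting atoms C1, C4, C3, C8, C9 and C7 form a ring of six atoms, in a boat shape.

So how high is the pass through that boat?

Energies are electronic, at B3LYP-D3(BJ)/def2-SVP; the barrier is counted from the minimum at the reactant end of the path; each number in a solvent rests on single points at the gas-phase geometries and is set against the gas phase; 0.5 kcal/mol or less counts as about the same.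

For the passage through this saddle point, the calculation gives a barrier of 38.2 kcal/mol in the gas phase.

Acetonitrile lowers the barrier by 0.6 kcal/mol in the conductor-like model and lowers it by 1.0 kcal/mol in SMD.

Toluene lowers the barrier by 0.3 kcal/mol in the conductor-like model and lowers it by 0.6 kcal/mol in SMD: the first counts as about the same as in the gas phase.

Acetonitrile and toluene leave the barrier about where the other does, 0.3 kcal/mol apart, both in the conductor-like model.

By charge is meant the IAO charge.

The labelled atoms are the six chain carbons C1, C3, C4, C7, C8 and C9 as drawn, and at them C8-C9 forms, C4-C1 breaks, C3-C4 and C1-C7 rise to double bonds, and C8-C3 and C7-C9 drop to single bonds.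

At the transition state the labelled atoms bear about as much charge, signs aside, as at the reactant end of the path.

Take 100 steps computed alike whose labelled atoms bear about as much charge, signs aside, at the transition state: acetonitrile in the conductor-like model lowers the barrier in 51 of them, leaves it about the same in 33 and raises it in 16; this step is among the 51 with the lower barrier; in SMD acetonitrile lowers this step's barrier. On the same geometries the more reliable ωB97M-V/def2-TZVP gives this step a gas-phase barrier of 46.6 kcal/mol.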